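The bonds to be made and broken are read from the reaction as drawn: `C[C:6]1=[C:4](Br)[C@@H:7]2[CH:5]=[CH:8][C@H:9]1[C:3](=O)[O:11]2>>O=[C:3]=[O:11].C[c:6]1[cH:9][cH:8][cH:5][cH:7][c:4]1Br`. As drawn, from left to right, this step is a retro-Diels-Alder loss of carbon dioxide from the bicyclic adduct of a 2-pyrone and an alkyne. Two bonds break, C9-C3 and C7-O11, and no two atoms that stand apart in the reactant are joined in the products. The reactant `C[C:6]1=[C:4](Br)[C@@H:7]2[CH:5]=[CH:8][C@H:9]1[C:3](=O)[O:11]2` is a bicycle with the bridgeheads C7 and C9, each carrying one hydrogen, and three bridges of two atoms between them. One bridge is the lactone unit: C3 is attached to C9 and bears a carbonyl oxygen, and O11 links C3 to C7. Another bridge is the C6-C4 double bond, with a methyl group on C6, which is bonded to C9, and a bromine atom on C4, which is bonded to C7. The remaining bridge is the C8-C5 double bond, with one hydrogen on each carbon; C8 is bonded to C9 and C5 to C7. On the product side, C3 and O11 make up carbon dioxide `O=[C:3]=[O:11]`, in which O11-C3 rises to a double bond. The carbons C4, C6, C9, C8, C5 and C7 make up the benzene ring of `C[c:6]1[cH:9][cH:8][cH:5][cH:7][c:4]1Br`. In that ring C9-C8, C9-C6, C5-C7 and C7-C4 gain double-bond character, while C8-C5 and C6-C4, drawn double in the reactant, are ring bonds. The comparison is of electronic energies in the gas phase; one set of geometries, optimised at B3LYP-D3(BJ)/def2-SVP, serves both levels; each reaction energy is taken between the separate, relaxed molecules of the two sides. This step's reaction energy reads -47.1 kcal/mol at B3LYP-D3(BJ)/def2-SVP and -43.5 kcal/mol at ωB97M-V/def2-TZVP: a shift of +3.6 kcal/mol. Among the 367 steps counted for this class, the shift has a median of +3.6 kcal/mol, eight of ten from +3.0 kcal/mol to +4.4 kcal/mol; this step, one of those counted, lies inside that span. For a further step of this class, the reaction energy at ωB97M-V/def2-TZVP is estimated as the one at B3LYP-D3(BJ)/def2-SVP plus 3.6 kcal/mol; 0.8 kcal/mol is the margin (how far that span reaches from its median); it is the shift's spread that the margin measures: how near either level comes to the true value is another matter. Worked on this step, -47.1 kcal/mol plus 3.6 kcal/mol makes -43.5 kcal/mol: the value at ωB97M-V/def2-TZVP, to the tenth.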